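A: Start with the groups in `FC(F)(F)c1cccc([C:7]2=[CH:4][C@H:1]([SiH3:8])[CH:3]=[CH:2]2)c1>>FC(F)(F)c1cccc([C:7]2=[CH:2][C@@H:3]([SiH3:8])[CH:1]=[CH:4]2)c1`. C1 carries the silyl group and one hydrogen, C2, C3 and C4 carry one hydrogen each, and C7 carries a phenyl ring with a trifluoromethyl group meta to the point of attachment.

B: What kind of ring holds those atoms?

A: A five-membered all-carbon ring with two double bonds and one saturated carbon. As drawn, C7-C4 and C3-C2 are the double bonds, and C1 is the saturated carbon.

B: Which atoms flank C1?

A: C4 on one side and C3 on the other. C4 is joined to C7, the ring carbon with the phenyl substituent, and C3 is joined to C2, which closes the ring back to C7.

B: Where is the silyl group on the product side?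

A: On C3, the direct neighbour of C1. Si8-C3 is the new bond and Si8-C1 breaks, so the silicon passes from one ring carbon to the next. One bond forms and one breaks.

B: What becomes of the double bonds, with C3 now saturated?

A: C3-C2 drops to a single bond and C7-C4 drops to a single bond. C1-C4 rises to a double bond and C2-C7 rises to a double bond. The hydrogens stay on their carbons, and C7 keeps its phenyl ring.

B: Then C7 has C2 as its double-bond partner. Is the product a new compound?

A: Read the two plain drawings. Each shows the ring with the phenyl substituent on a double-bond carbon, and one ring carbon lies between that carbon and the saturated carbon bearing the silyl group on the shorter way round. The connectivity is identical and the configuration at the saturated carbon is opposite, so the product is the mirror image of the reactant.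

B: How high is the barrier to this shift?

A: No structure was relaxed in a solvent: each number there rests on single points at the gas-phase geometries and is set against the gas phase; energies are electronic, at B3LYP-D3(BJ)/def2-SVP, the barrier counted from the minimum at the reactant end of the path; 0.5 kcal/mol or less counts as about the same. In the calculation, the passage of the silyl group from C1 to C3 has a barrier of 14.2 kcal/mol in the gas phase.

B: In acetonitrile the conductor-like model lowers the barrier by 0.2 kcal/mol and SMD lowers it by 0.2 kcal/mol: both count as about the same as in the gas phase.

A: In toluene the conductor-like model lowers the barrier by 0.1 kcal/mol and SMD leaves it unchanged to the tenth of a kcal/mol: both count as about the same as in the gas phase.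

B: In the conductor-like model the barrier comes out about the same in acetonitrile and in toluene: 0.1 kcal/mol apart.

A: By charge is meant the IAO charge. The labelled atoms are, as drawn, the ring carbons C1, C2, C3, C4 and C7 and the silicon Si8: Si8-C3 forms, Si8-C1 breaks, C1-C4 and C2-C7 each rise to a double bond, and C3-C2 and C7-C4 each drop to a single bond.

B: The labelled atoms bear about as much charge, whatever its sign, at the transition state as at the reactant end of the path.

A: Of every 100 steps computed alike whose labelled atoms bear about as much charge, signs aside, at the transition state, acetonitrile in the conductor-like model lowers the barrier in 46, leaves it about the same in 36 and raises it in 18: this step is one of the 36 with about the same barrier; in SMD acetonitrile leaves this step's barrier about the same.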